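`COC(=O)[C:6](C#N)=[N+:3]=[N-:5].C[C:7]#[C:2]Br`

A methyl ester group and a cyano group sit on one carbon, C6, of the diazo compound in `COC(=O)[C:6](C#N)=[N+:3]=[N-:5].C[C:7]#[C:2]Br>>COC(=O)[C@@:6]1(C#N)[N:3]=[N:5][C:7](C)=[C:2]1Br`, and a methyl group and a bromine atom sit on the two ends of the alkyne. The step drawn here, read from left to right, is a 1,3-dipolar cycloaddition of a diazo compound to an alkyne. In the diazo compound `COC(=O)[C:6](C#N)=[N+:3]=[N-:5]`, C6 bears no hydrogen: its three neighbours are the ester carbonyl carbon, the cyano carbon and N3. N3 carries a formal positive charge and is joined by a double bond to C6 on one side and to the terminal N5 on the other; N5 carries a formal negative charge. The alkyne `C[C:7]#[C:2]Br` is a three-carbon chain with a triple bond between C7 and C2. C7 bears the methyl group, C2 bears the bromine atom, and neither of these two carbons bears a hydrogen. The two ends of the alkyne differ, and the drawing fixes which end meets which end of the diazo compound: C6 is paired with the bromine-bearing C2, and N5 with the methyl-bearing C7. Two bonds form in the same step, C6-C2 and N5-C7. C6-N3 drops to a single bond, and C2-C7 drops to a double bond. The product `COC(=O)[C@@:6]1(C#N)[N:3]=[N:5][C:7](C)=[C:2]1Br` contains a new five-membered ring of C6, N3, N5, C7 and C2. C6 is now a stereocentre with four single bonds, to the ester group, the cyano group, N3 and C2; the ring's carbon-carbon double bond bears the bromine atom on C2 and the methyl group on C7, and the formal charges on N3 and N5 are gone. The geometries come from B3LYP-D3(BJ)/def2-SVP; the barriers, electronic energies in the gas phase, count from the separated molecules. -9.3 kcal/mol: by so much this step's barrier moves from B3LYP/def2-SVP, 26.6 kcal/mol, to B3LYP-D3(BJ)/def2-SVP, 17.3 kcal/mol. Its class, 226 steps computed alike, has a median of -7.9 kcal/mol for that change, with eight of ten from -9.7 kcal/mol to -6.2 kcal/mol: this step lies inside that span. In eight of ten or more of these steps the class's median, added to the barrier at B3LYP/def2-SVP, gave the barrier at B3LYP-D3(BJ)/def2-SVP to within 1.8 kcal/mol: on a next step of the class computed alike allow for that much. Tried on this step: 18.7 kcal/mol expected, 17.3 kcal/mol found at B3LYP-D3(BJ)/def2-SVP: off by 1.4 kcal/mol, inside the allowance.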